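`c1cc(S[C:3]([O:9][CH2:6][CH:5]=[CH2:8])=[S:7])co1`

Carbon C3 stands at the centre of the reactant. It bears a sulfur linked to a furan ring, a doubly bonded sulfur S7 and a singly bonded oxygen O9. O9 carries an allyl chain: the methylene carbon C6 sits on the oxygen, then comes C5, then the terminal alkene carbon C8. The reaction as drawn is `c1cc(S[C:3]([O:9][CH2:6][CH:5]=[CH2:8])=[S:7])co1>>c1cc(S[C:3](=[O:9])[S:7][CH2:8][CH:5]=[CH2:6])co1`. As drawn, from left to right, this step is a [3,3] rearrangement of an O-allylic thiono compound to the S-allylic thiolo compound, drawn as one step.

Reading the two sides against each other shows what has to change. O9-C6 breaks and S7-C8 forms. C3-O9 rises to a double bond and S7-C3 drops to a single bond. Inside the chain, C5-C8 drops to a single bond and C6-C5 rises to a double bond. The chain keeps its three carbons, and the furan ring with its sulfur stands unchanged in the drawing. S7 and C8 are the two ends of the row S7, C3, O9, C6, C5, C8, so the new bond closes a ring of six atoms.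

Two conventions come in here. Here the level is B3LYP-D3(BJ)/def2-SVP in the gas phase, energies are told in electronic energy and a barrier is measured from the minimum at the reactant end of the path, save where something else is named. The bond orders are of Wiberg's kind, in the IAO basis. The path has a single stage.

Where does the transition state lie? The transition state is reached at 35% of the stretch of the path in which the bonds change. The bonds to look at there are S7-C8 and O9-C6: at 35% of the stretch of the path in which the bonds change, the electronic energy at B3LYP-D3(BJ)/def2-SVP in the gas phase is 24.9 kcal/mol above the minimum at the reactant end of the path, with S7-C8 at 2.59 Å (bond order 0.30), O9-C6 at 1.90 Å (0.43). Around the ring of six atoms, the transition state has the shape of a boat.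

How far have the two drawn bonds come at that saddle point? The two forming and breaking bonds have made 41% of their change in bond order at the transition state, on average: by that measure (under 40% early, over 60% late) it is central; where it lies on the way, in per cent of the stretch, is another measure.

How high is the barrier? The step has a barrier that comes to 24.9 kcal/mol in electronic energy above the minimum at the reactant end of the path at B3LYP-D3(BJ)/def2-SVP in the gas phase. Beside it stands a barrier that comes to 30.3 kcal/mol in electronic energy above the minimum at the reactant end of the path at ωB97M-V/def2-TZVP//B3LYP-D3(BJ)/def2-SVP in the gas phase.

What do S7-C8 and O9-C6 look like toward the close of the stretch in which they change? At 98% of the stretch of the path in which the bonds change, the electronic energy at B3LYP-D3(BJ)/def2-SVP in the gas phase is 4.1 kcal/mol above the minimum at the reactant end of the path, with S7-C8 at 1.99 Å (bond order 0.88), O9-C6 at 2.46 Å (0.03). At 98% of that stretch the path is not yet at its end: the energy there lies 18.1 kcal/mol above the minimum at the product end of the path. The calculation closes with a -14.0 kcal/mol reaction energy in electronic energy between the minima at the two ends of the path at B3LYP-D3(BJ)/def2-SVP in the gas phase.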